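Student: how do I get from these two structures to a barrier and to where the transition state lies?

Let me set the problem properly. Take the rearrangement `O=[C:5]1O[C@H:6]1[C@H:4](O)[NH2:9]>>O=[C:5](O/[CH:6]=[CH:4]/O)[NH2:9]`, in which the reactant `N[C@@H](O)[C@@H]1OC1=O` gives the single product `NC(=O)O/C=C/O`. Wanted are the barrier and the position of the transition state between the two sides. On the convention: unless something else is named, an energy here is an electronic energy at B3LYP-D3/TZVP in the gas phase, and a barrier is counted from the reactant as the data set optimised it on its own. The RGD1 data set reports no path followed from this saddle point at a DFT level; it assigned the saddle point to this reaction with a trained classifier; the energies, at B3LYP-D3/TZVP, are the set's own, and the bond orders and charges are ours, at B3LYP-D3(BJ)/def2-SVP on the set's geometries. The data set lists this step in the opposite direction: the side told here as the reactant is the one that it lists as the product, and the barrier told here is counted from the data set's own energies of the saddle point and of that side.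

Now the solution, and we begin with the drawings alone. In the reactant C5 is a carbonyl carbon inside a ring of three atoms, the other two being an oxygen and C6. C6 carries C4 outside the ring, and C4 bears a hydroxyl group and the amino nitrogen N9. In the product C5 has its carbonyl oxygen, the former ring oxygen and N9 as neighbours. The former ring oxygen joins C5 to C6 in both drawings. Setting the two drawings side by side gives the list of changes. C5-C6 breaks, which opens the small ring. N9-C4 breaks. C5-N9 forms. C6-C4 rises to a double bond. The four reacting atoms C5, C6, C4 and N9 form a ring of four atoms at the transition state, so the nitrogen is handed from one corner to the opposite one.

What would somebody say who has only these drawings? The forecaster reasoned that the small ring makes its carbonyl carbon eager to take up the nitrogen lone pair, and that C5-C6 should be the weak link. It thought that a four-centre arrangement would be costly, and that no base helps the amine. The forecaster judged that opening the small ring should take something off that cost. For the geometry it expected C5-C6 to be long but not severed, and it expected the amine to be only partly bonded to C5.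

The height comes next. For this step the calculation gives a barrier in electronic energy at B3LYP-D3/TZVP in the gas phase (above the reactant as the data set optimised it on its own) that comes to 48.6 kcal/mol. On the barrier: the blind forecast of 38.0 kcal/mol for the barrier in electronic energy at B3LYP-D3/TZVP in the gas phase (above the reactant as the data set optimised it on its own) lies 10.6 kcal/mol under the calculated value. Between the two sides the calculation gives a -27.0 kcal/mol reaction energy in electronic energy at B3LYP-D3/TZVP in the gas phase (between the molecules of the two sides, each as the data set optimised it on its own). For the way back it gives a reverse barrier in electronic energy at B3LYP-D3/TZVP in the gas phase (above the product as the data set optimised it on its own) that comes to 75.6 kcal/mol.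

Now the geometry of the four-membered arrangement. The calculated saddle point shows lengths of 1.58 Å for C5-C6 and 2.01 Å for N9-C4 and 1.55 Å for C5-N9 at the transition state. On the ring bond that opens: the forecast of 2.05 Å for C5-C6 is 0.47 Å longer than the calculated value. On the new bond to nitrogen: the forecast of 1.70 Å for C5-N9 is 0.15 Å longer than the calculated value and counts as a hit.

Lengths alone do not tell how far each bond has changed, and for that we turn to bond orders. A word on what they mean: bond orders are Wiberg bond orders in the IAO basis and charges are IAO charges, at B3LYP-D3(BJ)/def2-SVP on the data set's geometries. The ring bond is the one to ask about here, and the calculation finds that C5-C6 has made 27% of its change in bond order at the transition state. For the bond that releases the nitrogen, N9-C4 has made 58% of its change in bond order, and for the bond that receives it, C5-N9 has made 67% of its change in bond order. Set against the ring bond, at the transition state, N9-C4 is further along than C5-C6, and at the transition state, C5-C6 is less advanced than C5-N9. The carbon-carbon bond outside the old ring has a bond order of 1.12 for C6-C4 at the transition state.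

What remains is the position of the saddle point between the two sides. Over the whole set, the three forming and breaking bonds have made 51% of their change in bond order on average, and by the calculation the saddle point is central.

Answer: a barrier of 48.6 kcal/mol in electronic energy at B3LYP-D3/TZVP in the gas phase (above the reactant as the data set optimised it on its own); a central transition state.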